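A: Looking at `C[C@:8](Oc1ccccc1)([N@H+:6]1CNc2sc(Cc3cccc4ccc(F)cc34)c(C(=O)N3CC[C@@H](O)C3)c2C1)[O-:3].[nH:1]1[c:2](=[O:7])cccc1>>C1c2c(NC[N:6]1[C@:8]([OH:3])(C)Oc1ccccc1)sc(c2C(=O)N1C[C@@H](CC1)O)Cc1cccc2ccc(cc21)F.c1ccc[c:2]([OH:7])[n:1]1`, the forecaster thought of the separated charges on the substrate.

B: Which charges are those, and what changes in the drawing?

A: O3 carries the negative charge and N6 the positive one, and both atoms are bonded to C8. Between the two sides, O3-H1 and H6-O7 form, while N6-H6 and N1-H1 break. The step is a proton relay by way of 2-pyridone that turns a zwitterionic tetrahedral adduct into the neutral one.

B: What did the forecaster make of those charges?

A: It reasoned that the separation would be very costly with nothing to screen it. The forecaster judged the alkoxide oxygen to be an extremely strong base and the ammonium nitrogen to be a strong acid. Neutralising the charges should release a great deal of energy, even after paying for what the forecaster mistook for the less favourable tautomer of the pyridone; in the gas phase the hydroxy form is in fact slightly the more stable.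

B: And how did it get from there to a barrier?

A: The forecaster reasoned that the two neighbouring sites of the pyridone would suit the adjacent oxygen and nitrogen on C8. The barrier should then mainly reflect moving the protons far enough for the charges to begin collapsing.

B: Would the two protons be equally advanced?

A: The forecaster expected an uneven transfer. It reasoned that the alkoxide would be the stronger driving partner, and that N1-H1 should be the more stretched of the two breaking bonds. N6-H6 should be only moderately elongated, because O7 would turn strongly basic only once N1 had begun to lose its proton.

B: What stands behind the numbers we can set against that?

A: OrbMol v2 (a neural network potential) provided both geometries and energies. Gas-phase electronic energy is meant, measured from the minimum on the reactant side, unless noted; at the start of the path the molecules lie together as a single complex. The step comes with a -3.6 kcal/mol reaction energy, between the two end minima, with the products together as one complex.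

B: And how high is the saddle point?

A: The step needs a 4.4 kcal/mol barrier. The blind guess of 2.5 kcal/mol for the barrier came out 1.9 kcal/mol too low. The path began from one initial conformer.

B: Now the bonds. What does the saddle point look like?

A: GFN2-xTB supplied the Wiberg bond orders. The saddle point shows O3-H1 with a bond order of 0.49 in the transition structure and H6-O7 with a bond order of 0.24. Among the breaking bonds it has N6-H6 with a bond order of 0.65 and N1-H1 with a bond order of 0.38.

B: What about the heavy atoms around C8 and in the pyridone?

A: There the transition state has C8-O3 with a bond order of 1.12, N6-C8 with a bond order of 0.84 and O7-C2 with a bond order of 1.37.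

B: Which lengths go with the two new bonds?

A: H6-O7 in the transition structure, 1.43 Å, is longer than O3-H1, 1.17 Å. The product has an O3-H1 separation of 0.99 Å at the path's end and H6-O7 at 1.00 Å at the path's product end.

B: Take the proton on N6 next.

A: The optimised structures set N6-H6 at 1.05 Å at the reactant end of the path beside N6-H6 measuring 1.12 Å at the saddle point. The forecast of 1.12 Å for N6-H6 was right to the printed digit.

B: And the proton on the pyridone nitrogen?

A: Here the two structures have an N1-H1 distance of 1.05 Å at the reactant end of the path and N1-H1 at 1.32 Å at the saddle point. The guess of 1.25 Å for N1-H1 lay 0.07 Å too short. The potential was trained to match ωB97M-V/def2-TZVPD. One shift fitted to DFT on related steps lowered the energy of the saddle point by three tenths of a kcal/mol.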